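The dipole `[CH:7]#[N+:3][NH-:4]` is a chain of three heavy atoms: C7 carries one hydrogen, N3 the formal positive charge, and N4 one hydrogen and the formal negative charge. The alkene `[CH2:5]=[CH:8]CC(C)C` has a methylene end, C5, and an inner carbon, C8, which bears the isobutyl chain. In the product `CC(C)C[C@H:8]1[CH:7]=[N:3][NH:4][CH2:5]1` these atoms are joined in one ring. C7-C8 forms and N4-C5 forms. C7-N3 drops to a double bond and C8-C5 drops to a single bond. The reacting atoms form a ring of five atoms at the transition state.

The forecaster reasoned that the alkene carries no activating group and that the dipole's own frontier orbitals would govern the encounter. It thought that the alkyl chain would help slightly as a weak donor. The forecaster judged this family of dipoles to be among the reactive ones, so the climb was expected to stay below that of related dipoles. For the reaction energy, the forecaster argued that two pi bonds would be traded for two sigma bonds in an unstrained ring. It reasoned that the loss of charge separation should add to the driving force.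

A convention comes before any number: what follows is electronic energy at ωB97M-V/def2-TZVP on geometries from B3LYP-D3(BJ)/def2-SVP in the gas phase wherever nothing else is named, with each barrier counted from the separated molecules. For the saddle point the calculation finds a barrier in electronic energy above the separated molecules at ωB97M-V/def2-TZVP//B3LYP-D3(BJ)/def2-SVP in the gas phase that comes to 9.1 kcal/mol. On the height of the barrier, the blind forecast of 11.0 kcal/mol for the barrier in electronic energy above the separated molecules at ωB97M-V/def2-TZVP//B3LYP-D3(BJ)/def2-SVP in the gas phase was 1.9 kcal/mol too high, which counts as a hit. The two sides of the equation are separated by a reaction energy in electronic energy between the separate, relaxed molecules of the two sides at ωB97M-V/def2-TZVP//B3LYP-D3(BJ)/def2-SVP in the gas phase that comes to -66.9 kcal/mol. The blind forecast of -55.0 kcal/mol for the reaction energy in electronic energy between the separate, relaxed molecules of the two sides at ωB97M-V/def2-TZVP//B3LYP-D3(BJ)/def2-SVP in the gas phase was 11.9 kcal/mol too high.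

The same saddle point carries other numbers once the kind of energy changes. With the vibrational ground level included, going from electronic energy to electronic energy with zero-point energy at B3LYP-D3(BJ)/def2-SVP in the gas phase raises the barrier, counted from the separated molecules, by 1.4 kcal/mol. The enthalpy of activation is the difference in enthalpy between the transition state and its starting point, that is, the electronic energy with zero-point and thermal terms added. For this step, going from electronic energy to enthalpy at B3LYP-D3(BJ)/def2-SVP in the gas phase moves the barrier, counted from the separated molecules, by 0.7 kcal/mol, which counts as about the same. In the harmonic free energy, going from electronic energy to free energy (harmonic, 1 atm) at B3LYP-D3(BJ)/def2-SVP in the gas phase raises the barrier, counted from the separated molecules, by 12.8 kcal/mol. With the low modes treated after Grimme and the standard state changed, the result is a barrier in free energy (low modes after Grimme, 1 M) above the separated molecules at ωB97M-V/def2-TZVP//B3LYP-D3(BJ)/def2-SVP in the gas phase that comes to 20.5 kcal/mol.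

The starting point of the count is the remaining choice. The two partners form a complex on the way to the saddle point, and from it the calculation gives a barrier in electronic energy above the complex of the two partners at ωB97M-V/def2-TZVP//B3LYP-D3(BJ)/def2-SVP in the gas phase that comes to 12.3 kcal/mol. The free energy counted from that complex is a barrier in free energy (low modes after Grimme, 1 M) above the complex of the two partners at ωB97M-V/def2-TZVP//B3LYP-D3(BJ)/def2-SVP in the gas phase that comes to 14.2 kcal/mol. At the level of the geometries, counted from the complex of the two partners the barrier in electronic energy at B3LYP-D3(BJ)/def2-SVP in the gas phase is 4.9 kcal/mol higher than counted from the separated molecules. The depth of the complex is no sharp number here: in a double-zeta basis close partners borrow each other's basis functions, and that lowers both the complex and the transition state by a few kcal/mol against the separated molecules.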